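In `CS[C:1](=[S:8])[O:6][CH2:4]/[CH:7]=[CH:5]/C(C)=O>>CS[C:1]([S:8][C@H:5](C(C)=O)[CH:7]=[CH2:4])=[O:6]`, S8-C5 has to form and O6-C4 has to break. The step drawn here, read from left to right, is a [3,3] rearrangement of an O-allylic thiono compound to the S-allylic thiolo compound, drawn as one step. What else has to change in the drawing? C1-O6 rises to a double bond and S8-C1 drops to a single bond, while C4-C7 rises to a double bond and C7-C5 drops to a single bond. The atoms S8, C1, O6, C4, C7 and C5 make up a chain, with S8 and C5 at its two ends. C1 bears the methylthio group, C5 bears the acetyl group, and C4 starts out as a methylene carbon.

The drawing leaves the route open. Does anything lie between the two structures, or does one saddle point carry the whole change? The path runs in one stage. At its transition state, the reacting atoms form a ring of six atoms, in a boat, and the calculation finds a single imaginary frequency of 333i cm-1.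

How long are the two bonds at that point? The optimised structure has 2.65 Å for S8-C5 and 1.96 Å for O6-C4 at the transition state. The yardsticks are an O6-C4 distance of 1.44 Å at the reactant end of the path and an S8-C5 distance of 1.90 Å at the product end of the path. Lengths of two different bonds still leave a question open: how far has each one come? The bond orders are of Wiberg's kind, in the IAO basis and the charges are IAO charges, at B3LYP-D3(BJ)/def2-SVP. S8-C5 stands at 28% of its change in bond order at the transition state, and O6-C4 stands at 58% of its change in bond order. Along the path S8-C5 lags behind O6-C4. Which bond carries the motion across the saddle point? Of the stretching of the two forming and breaking bonds in the imaginary mode, O6-C4 makes up 80%.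

Where between reactant and product does the structure lie? The two forming and breaking bonds have made 43% of their change in bond order on average at the transition state, and this is a central transition state.

What happens to the charge on the oxygen as its bond to C4 stretches? The calculation places -0.30 e on O6 at the reactant end of the path beside -0.39 e on O6 at the transition state.

Only now comes the question of height. Unless the sentence names something else, read every energy as electronic energy at ωB97M-V/def2-TZVP on geometries from B3LYP-D3(BJ)/def2-SVP in the gas phase and every barrier as measured from the reactant at its lowest located minimum. The climb comes out as a 32.0 kcal/mol barrier above the reactant at its lowest located minimum, in electronic energy at ωB97M-V/def2-TZVP//B3LYP-D3(BJ)/def2-SVP in the gas phase. And where does the step end? For the finish, the calculation has a reaction energy that comes to -10.8 kcal/mol between the reactant and the product, each at its lowest located minimum, in electronic energy at ωB97M-V/def2-TZVP//B3LYP-D3(BJ)/def2-SVP in the gas phase.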